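As drawn, the reactant `Cc1[o+][c-:5][n:4]([CH:3]=O)c1O` is a five-membered ring holding one oxygen and one nitrogen. The formyl carbon C3 sits on the ring nitrogen N4. The neighbour of N4 in the ring is C5, which carries a formal negative charge and is flanked on its other side by the ring oxygen, drawn with a formal positive charge. The two remaining ring carbons bear a methyl group and a hydroxyl group; the hydroxyl-bearing carbon is the other neighbour of N4, and neither of these carbons takes part in the change. In the product `Cc1o[c:5]([CH:3]=O)[n:4]c1O` the formyl group stands on C5, the formal charges are gone, and N4 is left with its two ring bonds alone.

The step is therefore a shift of the formyl group from one ring atom to the adjacent one. The bond C3-N4 breaks and the bond C5-C3 forms, in the same step. At the saddle point the reacting atoms C3, N4 and C5 form a ring of three atoms.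

The saddle point and the minima on both sides of it were optimised at B3LYP-D3(BJ)/def2-SVP; every other level discussed below enters as a single point on those geometries. Two questions are open. How high is the barrier for this shift, and by how much does the number move when the level is changed? A convention is needed at this stage: what follows is electronic energy at B3LYP-D3(BJ)/def2-SVP in the gas phase wherever nothing else is named, with each barrier counted from the minimum at the reactant end of the path.

For the climb from the reactant minimum the geometry's own level returns a barrier in electronic energy above the minimum at the reactant end of the path at B3LYP-D3(BJ)/def2-SVP in the gas phase that comes to 37.1 kcal/mol. The accompanying energy change of the step is a -27.2 kcal/mol reaction energy in electronic energy between the minima at the two ends of the path at B3LYP-D3(BJ)/def2-SVP in the gas phase.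

The nearest relative by name is the same level with the dispersion term removed, for which the single points yield a barrier in electronic energy above the minimum at the reactant end of the path at B3LYP/def2-SVP//B3LYP-D3(BJ)/def2-SVP in the gas phase that comes to 36.5 kcal/mol. Regarding that term, at B3LYP-D3(BJ)/def2-SVP, in electronic energy, the D3(BJ) dispersion term moves the barrier, counted from the minimum at the reactant end of the path, by 0.6 kcal/mol, which counts as about the same.

Next comes the first of the two levels with another basis set, where the calculation finds a barrier in electronic energy above the minimum at the reactant end of the path at M06-2X/def2-TZVP//B3LYP-D3(BJ)/def2-SVP in the gas phase that comes to 35.6 kcal/mol. Set against the starting value, going from B3LYP-D3(BJ)/def2-SVP to M06-2X/def2-TZVP//B3LYP-D3(BJ)/def2-SVP, in electronic energy in the gas phase, lowers the barrier, counted from the minimum at the reactant end of the path, by 1.5 kcal/mol. The step itself comes out with a -26.4 kcal/mol reaction energy in electronic energy between the minima at the two ends of the path at M06-2X/def2-TZVP//B3LYP-D3(BJ)/def2-SVP in the gas phase.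

The remaining level shares that basis set and assigns the shift a barrier in electronic energy above the minimum at the reactant end of the path at ωB97M-V/def2-TZVP//B3LYP-D3(BJ)/def2-SVP in the gas phase that comes to 35.9 kcal/mol. Its companion value for the step is a -26.1 kcal/mol reaction energy in electronic energy between the minima at the two ends of the path at ωB97M-V/def2-TZVP//B3LYP-D3(BJ)/def2-SVP in the gas phase. As to the displacement of the barrier, going from B3LYP-D3(BJ)/def2-SVP to ωB97M-V/def2-TZVP//B3LYP-D3(BJ)/def2-SVP, in electronic energy in the gas phase, lowers the barrier, counted from the minimum at the reactant end of the path, by 1.2 kcal/mol.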